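`C/[CH:8]=[CH:9]/[CH:5]=[CH:2]/C#N.C[CH:3]=[O:7]>>C[C@@H:8]1[CH:9]=[CH:5][C@H:2](C#N)[O:7][C@@H:3]1C`

`CO/[CH:2]=[CH:5]/[CH:9]=[CH:8]/C.C[CH:3]=[O:7]>>CO[C@@H:2]1[CH:5]=[CH:9][C@H:8](C)[C@H:3](C)[O:7]1`

The two reactions shown share their class: either one, taken from left to right as drawn, is a hetero-Diels-Alder reaction of a diene with a heterodienophile.

One swap separates the two structures: the cyano member has a cyano group on C2 where the methoxy member has a methoxy group. Everything else in the two drawings runs in parallel, so I write it down once for both. Left-hand side: two molecules. One is a diene, a chain running C8, C9, C5, C2, with double bonds C8-C9 and C5-C2, a methyl group on C8 and the varied group on C2. The other is acetaldehyde, with its double bond C3-O7 and a methyl group on C3. Right-hand side: one molecule, a six-membered ring made of C8, C9, C5, C2, O7 and C3. Two bonds form: C8-C3 and C2-O7 are new bonds. Each of C8-C9, C5-C2 and C3-O7 drops to a single bond, and C9-C5 rises to a double bond. Now the varied group. On the left-hand side it stands on C2, an atom whose bonds change, at the end of the diene chain. On the right-hand side it stands on C2 again, now a ring atom bonded to O7 and C5.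

Neither the kind of energy nor the level changes: each number is an electronic reaction energy at B3LYP-D3(BJ)/def2-SVP; a difference of 1.0 kcal/mol or less is too close to call; above that, the lower reaction energy is the more negative or less positive one; right-hand side less left-hand side, taken between the separate, relaxed molecules of the two sides: that is either member's reaction energy; the same structures, those optimised in the gas phase, are used in both media.

The cyano member has a reaction energy of -15.2 kcal/mol in the gas phase, the methoxy member one of -24.6 kcal/mol; the two differ by 9.4 kcal/mol, with the methoxy member the lower.

Taken in a conductor-like polarizable continuum model of toluene, the reaction energy is -13.1 kcal/mol in the cyano member's case and -22.7 kcal/mol in the methoxy member's: the methoxy member is lower in reaction energy by 9.6 kcal/mol.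

Subtracting the cyano member's reaction energy from the methoxy member's gives the energy of a formal exchange: the methoxy member's reaction forwards, the cyano member's backwards.

Putting the conductor-like model of toluene in place of the gas phase shifts the cyano member's reaction energy by +2.1 kcal/mol and the methoxy member's by +1.9 kcal/mol; the difference reads -9.4 kcal/mol in the gas phase and -9.6 kcal/mol in the conductor-like model of toluene and so changes by 0.2 kcal/mol.

For this class the count runs over 479 pairs, which draw on 470 reactions: a pair's difference changes by a median of 0.3 kcal/mol, against 1.1 kcal/mol for a reaction energy alone, both as sizes; in eight pairs out of ten the change is 0.7 kcal/mol or less; a lower member is named in the gas phase in 337 pairs; in the conductor-like model of toluene that member stays lower in 324, gives way in none, and the call is too close in 13; this pair is part of that count.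

In the case of one more pair from this class, take the difference in the conductor-like model of toluene to be its value in the gas phase: within 0.7 kcal/mol of that value eight times out of ten; in 324 of the 337 ranked pairs the lower member stays the same; for a single reaction energy the median shift is 1.1 kcal/mol, two times the difference's 0.3 kcal/mol or more; the counts compare one setting with the other and give no verdict on the continuum model.

Held against that rule, this pair's difference changes by 0.2 kcal/mol, within the rule's 0.7 kcal/mol; and the methoxy member keeps the lower reaction energy from the gas phase to the conductor-like model of toluene.

How often such an estimate holds was counted on some computed cases of the class; for further cases it may hold less often.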